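The bonds at issue in `Clc1ccc(C2=NN[C@@H](c3ccc4c(c3)O[CH2:4]CO4)C2)cc1.O=C1c2ccccc2C(=O)[N:7]1[O:8]>>Clc1ccc(C2=NN[C@@H](c3ccc4c(c3)O[CH:4]CO4)C2)cc1.O=C1c2ccccc2C(=O)[N:7]1[OH:8]` are C4-H4 and H4-O8: C4-H4 breaks and H4-O8 forms, and H4 is the atom that changes partners. Read left to right, the step is a hydrogen atom transfer to the phthalimide N-oxyl radical.

The substrate holds a six-membered ring with two oxygen atoms, fused to a benzene ring. That benzene ring bears a five-membered ring with two adjacent nitrogen atoms, which in turn carries a chlorophenyl group. C4 is a methylene carbon of the oxygen-containing ring, bonded to an ether oxygen and to the neighbouring methylene carbon. In the phthalimide oxyl, O8 is bonded to N7, and N7 stands between the two carbonyl groups of the phthalimide ring. N7-O8 is drawn as a single bond on both sides of the reaction.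

Three questions follow from these structures. How far is C4-H4 stretched at the transition state? How far is H4-O8 from its length in the product? Does N7-O8 change in length, although its drawing does not?

The computed structure shows a C4-H4 length of 1.09 Å at the path's reactant end. For the two bonds in question, the calculation has 1.20 Å for H4-O8 and 1.35 Å for C4-H4 at the saddle point. The hydroxyl group of the product carries an H4-O8 separation of 0.97 Å at the path's product end. For the nitrogen-oxygen bond, the computed geometries give an N7-O8 distance of 1.25 Å at the path's reactant end, N7-O8 at 1.33 Å in the transition state and N7-O8 at 1.36 Å at the path's product end.

What remains is the energy of the step. For these energies, counting starts at the partners' complex, in gas-phase electronic energy. The energies and coordinates are those of OrbMol v2 (a neural network potential). The potential aims to copy ωB97M-V/def2-TZVPD. Each electronic energy includes a correction from a small network trained on like steps at the potential's target DFT level. How large is the barrier? The calculation arrives at a barrier that comes to 27.0 kcal/mol. Where does the step finish? It closes with a 13.8 kcal/mol reaction energy from the first minimum to the last, where the products remain together as one complex. One conformer and arrangement of the partners was followed, and a lower one may exist. Zero-point energy is not part of the electronic energies, while a hydrogen moves in this step. The drawing leaves out a hydrogen bond from H4 to a bridging oxygen (one bond from C4), present at the saddle point and at the end.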